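`C[C:5]1(C)[CH:2]=[CH:7][CH:8]=[CH:6][S:3]1`

C5 carries two methyl groups and is bonded to S3, and C2, its other neighbour in the ring, carries a hydrogen in `CC1(C)C=CC=CS1` and a methoxy group in `COC1=CC=CSC1(C)C`. The ring of each molecule holds six atoms, one of them sulfur. The reaction of the hydrogen member is drawn as `C[C:5]1(C)[CH:2]=[CH:7][CH:8]=[CH:6][S:3]1>>C[C:5](C)=[CH:2]/[CH:7]=[CH:8]\[CH:6]=[S:3]`, and the methoxy member opens in the same way. The one bond that breaks is S3-C5. C5-C2 rises to a double bond, as do S3-C6 and C7-C8, while C2-C7 and C8-C6 drop to single bonds. The varied group therefore stands on an atom next to C5, the carbon end of the breaking bond.

The forecaster reasoned that the electron pair of S3-C5 would drift toward sulfur and leave partial positive character on C5. It reasoned that the oxygen lone pair of a methoxy group on C2 would push electron density into the forming C5-C2 double bond. The forecaster expected the tertiary C5 to welcome that character, and it expected the hydrogen member to have only the methyl groups for support. The forecaster argued that the conjugated enol ether of the methoxy product should bring the barrier down. A methoxy group forced near a methyl group should work against this, but the forecaster judged that the electronic push would outweigh it. The forecaster concluded that the methoxy member would have the lower barrier, and it guessed a size for the gap.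

Unless something else is named, an energy here is an electronic energy at ωB97M-V/def2-TZVP on geometries from B3LYP-D3(BJ)/def2-SVP in the gas phase, and a barrier is counted from the reactant at its lowest located minimum. The blind forecast that the methoxy member would have the lower barrier does not hold: the barrier in electronic energy above the reactant at its lowest located minimum at ωB97M-V/def2-TZVP//B3LYP-D3(BJ)/def2-SVP in the gas phase for the methoxy member, 37.4 kcal/mol, is higher than that for the hydrogen member, 30.9 kcal/mol. As for the size of the gap, the blind forecast of 2.5 kcal/mol for the gap by which the methoxy member would lie below the other, both barriers taken in electronic energy above the reactant at its lowest located minimum at ωB97M-V/def2-TZVP//B3LYP-D3(BJ)/def2-SVP in the gas phase, came out 9.0 kcal/mol too large. In the calculation, the barrier in electronic energy above the reactant at its lowest located minimum at ωB97M-V/def2-TZVP//B3LYP-D3(BJ)/def2-SVP in the gas phase of the methoxy member lies 6.5 kcal/mol above that of the hydrogen member.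

The bond to ask about at each transition state is S3-C5. The bond orders are of Wiberg's kind, in the IAO basis, at B3LYP-D3(BJ)/def2-SVP. For this breaking bond, the share of its change in bond order that S3-C5 has made at the transition state of the hydrogen member, 74%, and that at the transition state of the methoxy member, 76%, are about the same. The step ends at the open chains, and for that end of the path, the reaction energy in electronic energy between the separate, relaxed molecules of the two sides at ωB97M-V/def2-TZVP//B3LYP-D3(BJ)/def2-SVP in the gas phase for the hydrogen member, 17.2 kcal/mol, is lower than that for the methoxy member, 23.9 kcal/mol. For the geometries' own level, the barrier in electronic energy above the reactant at its lowest located minimum at B3LYP-D3(BJ)/def2-SVP in the gas phase for the hydrogen member, 22.6 kcal/mol, is lower than that for the methoxy member, 28.2 kcal/mol.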